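`c1ccc(-c2cn[c:2]([N:3]=[N+:5]=[N-:4])[n:9]c2)cc1>>c1ccc(-c2cn[c:2]3[n:3][n:5][n:4][n:9]3c2)cc1`

`O=[N+]([O-])c1cccc(-c2cn[c:2]([N:3]=[N+:5]=[N-:4])[n:9]c2)c1>>O=[N+]([O-])c1cccc(-c2cn[c:2]3[n:3][n:5][n:4][n:9]3c2)c1`

Taken from left to right as drawn, the one reaction is an azide-tetrazole ring closure and so is the other.

Both reactions share one reacting unit. On each left-hand side a pyrimidine ring carries an azide group on C2, the ring carbon between the two ring nitrogens, one of which is N9. The azide chain runs from C2 through N3 and N5 to N4, its open end, with a formal positive charge on N5 and a formal negative charge on N4. On each right-hand side the open chain is gone and a tetrazole ring stands fused to the pyrimidine ring. This five-membered ring shares one bond with the six-membered ring. Its atoms are C2, N3, N5, N4 and N9, and the shared bond is C2-N9. The new bond is N9-N4, which forms between the end of the chain and the ring nitrogen. As drawn, no bond between these atoms is gone; C2-N3 gains double-bond character, and the two formal charges of the left-hand side are absent from the right-hand side.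

The phenyl member carries a phenyl ring on the pyrimidine carbon opposite C2, on both sides of the reaction. The 3-nitrophenyl member carries at that carbon a phenyl ring with a nitro group meta to the bond that joins the two rings. That nitro group is the one change between the members. The pyrimidine carbon bearing the group lies one ring carbon away from N9. On the left-hand and right-hand sides alike, the group stands further off from C2, N9 and N4.

What is compared throughout is the electronic reaction energy at B3LYP-D3(BJ)/def2-SVP; both reaction energies are defined alike: the difference between the reactant and the product, each at its lowest located minimum, with the left-hand side subtracted; the structures of reactants and products were optimised once, in the gas phase, and both media use them; lower means more negative or less positive, and a lower member is named only where the two differ by more than 1.0 kcal/mol.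

The phenyl member has a reaction energy of 6.1 kcal/mol in the gas phase, the 3-nitrophenyl member one of 7.2 kcal/mol: the phenyl member is lower in reaction energy by 1.1 kcal/mol.

The reaction energies in a conductor-like polarizable continuum model of acetonitrile are 0.0 kcal/mol (the phenyl member) and 0.7 kcal/mol (the 3-nitrophenyl member): too close to call, the difference being 0.7 kcal/mol.

The 3-nitrophenyl member's reaction energy less the phenyl member's equals the energy of an exchange on paper, in which the 3-nitrophenyl member's reaction runs forwards and the phenyl member's backwards.

As the medium changes, the phenyl member's reaction energy shifts by -6.1 kcal/mol, the 3-nitrophenyl member's by -6.5 kcal/mol; the difference reads +1.1 kcal/mol in the gas phase and +0.7 kcal/mol in the conductor-like model of acetonitrile and so changes by 0.4 kcal/mol.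

In this class, where 217 pairs of 176 reactions are counted, the median shift of a reaction energy is 5.8 kcal/mol in size, the median change of a difference 0.4 kcal/mol; eight in ten differences change by 0.7 kcal/mol or less; ranking is possible in the gas phase for 57 pairs: in the conductor-like model of acetonitrile the ranking comes out the same in 43, opposite in none, too close to call in 14; that count includes this pair.

In the case of one more pair from this class, take the difference as it stands in the gas phase and use that value in the conductor-like model of acetonitrile: eight pairs out of ten stay within 0.7 kcal/mol; the ranking is kept in 43 of 57 ranked pairs; the 0.4 kcal/mol of a difference compares with 5.8 kcal/mol for a reaction energy on its own: at least double; the 0.7 kcal/mol reflects how the differences scatter, not how accurate the continuum model is.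

This pair's own difference changes by 0.4 kcal/mol between the two settings, within the rule's 0.7 kcal/mol; the ranking that can be given in the gas phase, with the phenyl member lower, is too close to call in the conductor-like model of acetonitrile.

How often such an estimate holds was counted on some computed cases of the class; for further cases it may hold less often.

The gas-phase reaction energies are better taken from ωB97M-V/def2-TZVP, which on the same geometries gives +0.7 kcal/mol for the phenyl member and +1.9 kcal/mol for the 3-nitrophenyl member. In acetonitrile that makes -4.6 kcal/mol for the 3-nitrophenyl member, which is downhill, not uphill.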